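`C[C:8](C)([C:5]#[CH:7])[O:2][S@@:9](=O)c1ccc([N+](=O)[O-])cc1`

C7-S9 forms and C8-O2 breaks in this reaction: `C[C:8](C)([C:5]#[CH:7])[O:2][S@@:9](=O)c1ccc([N+](=O)[O-])cc1>>C[C:8](C)=[C:5]=[CH:7][S@:9](=O)(c1ccc([N+](=O)[O-])cc1)=[O:2]`. The step drawn here, read from left to right, is a [2,3] rearrangement of a propargyl sulfinate to an allenyl sulfone.

The starting molecule is a sulfinate ester. Its sulfur, S9, is drawn as a stereocentre and carries three groups: O2, a second oxygen joined by a double bond, and a benzene ring with a nitro group para to the sulfur. O2 links S9 to C8, and C8 carries two methyl groups and the alkyne. The alkyne is made of C5 and C7, with C5 bonded to C8 and a single hydrogen on the end carbon, C7.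

The product has the chain C8, C5, C7 as its allene: C8 carries the two methyl groups, C5 is the middle carbon with a double bond to each neighbour, and C7 carries its hydrogen and S9. S9 now holds four atoms: C7, O2, the second oxygen and the ring carbon, with both oxygens drawn double. With two such oxygens on it, S9 is no stereocentre in the product.

The new bond joins the end of the alkyne to sulfur. O2-S9 rises to a double bond. C5-C8 rises to a double bond, and C7-C5, drawn triple in the reactant, is drawn double in the product. At the saddle point the reacting atoms form a ring of five atoms: C7, C5, C8, O2 and S9.

One level serves throughout, B3LYP-D3(BJ)/def2-SVP, and the energies are electronic; the zero of every barrier is the reactant at its lowest located minimum; the structures are the gas-phase ones throughout, and a solvent model is laid on them in single-point calculations. This step has a barrier of 29.7 kcal/mol in the gas phase and one of 28.8 kcal/mol in a conductor-like polarizable continuum model of toluene; the shift with the change of medium is -0.9 kcal/mol. In the class as counted, 79 steps, the shifts centre on a median of -1.0 kcal/mol, with eight of ten inside -1.6 kcal/mol to -0.7 kcal/mol; this step is one of the counted; it lies within that span. As for a further step of this class, to get the barrier in the conductor-like model of toluene, take 1.0 kcal/mol off the one in the gas phase, plus or minus 0.6 kcal/mol (so far does the span reach from its median); the margin tells how well the one medium's barrier can stand in for the other's, nothing on the continuum model's accuracy; the margin of this class is larger than half of its median shift (0.6 kcal/mol against 1.0 kcal/mol): in eight of ten counted steps the barrier shifts the same way, by -1.6 kcal/mol at one end and -0.7 kcal/mol at the other. This step's barrier by the rule is 29.7 kcal/mol less 1.0 kcal/mol, which is 28.7 kcal/mol; computed in the conductor-like model of toluene, the barrier is 28.8 kcal/mol; the gap, 0.1 kcal/mol, lies inside the margin; had nothing been taken off, 0.9 kcal/mol would lie between the two.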